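Which groups sit on and next to the reacting atoms of `C[SiH:2](C)[O:4]/[CH:1]=[CH:8]\[C:6](c1ccc([N+](=O)[O-])cc1)=[O:5]>>C[SiH:2](C)[O:5]/[C:6](c1ccc([N+](=O)[O-])cc1)=[CH:8]\[CH:1]=[O:4]`? The step drawn here, read from left to right, is a 1,5-shift of a silyl group between the two oxygens of a silyl enol ether of a 1,3-dicarbonyl compound.

On the left, Si2 carries two methyl groups and one hydrogen, and its one oxygen is O4. O4 is bonded to C1, which bears a hydrogen. C8, the neighbour of C1, also bears a hydrogen. C8 is bonded to C6, which carries a phenyl group with a nitro group in the para position. O5 is bonded to C6 and to no other atom. The nitro nitrogen and one nitro oxygen hold the formal charges of the drawing, plus on the nitrogen and minus on the oxygen.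

What are the two molecules? The molecule on the left is a ketone at C6 and a silyl enol ether at C1. The molecule on the right is an aldehyde at C1 and a silyl enol ether at C6.

Which bonds to silicon change? O5-Si2 forms and O4-Si2 breaks. Si2 passes from O4 to O5, the two ends of the five-atom chain O4, C1, C8, C6, O5.

What becomes of the bonds within that chain? C1-O4 rises to a double bond and O5-C6 drops to a single bond. C8-C1 drops to a single bond and C6-C8 rises to a double bond.

Barriers are heights above the reactant at its lowest located minimum; the geometries are those optimised in the gas phase, and a solvent model enters by single-point energies on them; all barriers rest on electronic energies from B3LYP-D3(BJ)/def2-SVP. For this step the calculation gives a barrier of 7.3 kcal/mol in a conductor-like polarizable continuum model of acetonitrile and of 7.1 kcal/mol in the SMD (solvation model based on density) continuum model of acetonitrile; the shift with the change of model is -0.2 kcal/mol. In the class as counted, 171 steps, the median of the shifts is -0.2 kcal/mol, and -0.3 kcal/mol to -0.2 kcal/mol is the span of eight in ten; this step belongs to those counted and lies at the upper edge of that span. Should a further step of the class come up, the class's rule gives that step's barrier in the SMD model of acetonitrile as the one in the conductor-like model of acetonitrile less 0.2 kcal/mol; the margin that goes with the estimate is 0.1 kcal/mol, the span's greatest distance from the median; what the margin covers is the shift's spread among the counted steps, not a model's error. Put to this step, the rule gives 7.3 kcal/mol less 0.2 kcal/mol, or 7.1 kcal/mol: to the tenth the barrier computed in the SMD model of acetonitrile; the barrier in the conductor-like model of acetonitrile, left as it is, lies 0.2 kcal/mol from the value computed in the SMD model of acetonitrile.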